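How does this fluorinated cyclobutanone come apart, and which of its ring bonds gives way first?

Let us take it slowly and start from the drawing. The reactant is `O=C1CC[C@@H]1F`, and with its atoms labelled it reads `O=[C:9]1[CH2:6][CH2:8][C@@H:2]1F`. Keep those labels at hand. The ring has four members. Going round it, one meets C9, C6, C8 and C2. C9 carries the carbonyl oxygen. C2, its neighbour on the other side, carries the fluorine and one hydrogen. C6 and C8 are plain methylene groups: C6 sits next to the carbonyl carbon, and C8 sits next to the carbon with the fluorine.

Now compare the products. `[CH2:6]=[C:9]=O` holds C9, C6 and the oxygen, and `[CH2:8]=[CH:2]F` holds C2, C8 and the fluorine. C6-C8 and C2-C9 break, and these two bonds share no atom. C6-C9 rises to a double bond, and C8-C2 rises to a double bond.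

The step drawn here, read from left to right, is a [2+2] cycloreversion of a cyclobutanone to a ketene and an alkene.

Before any number, let us see what a forecaster reasoned from this drawing alone. The forecaster reasoned that two carbon-carbon single bonds would have to be largely broken before the new pi bonds were paid for. It expected the fluorine on C2 to lower the barrier somewhat. The forecaster concluded that one figure for the barrier would cover this cost and this help.

The two breaking bonds would not be equivalent. The forecaster reasoned that the fluorine would stabilize partial radical or cationic character at C2 as C2-C9 stretched. It reasoned that the carbonyl oxygen would do the same at C9. C6-C8 would get no such help from its two methylene carbons. The forecaster concluded that C2-C9 would lengthen first and would be largely broken at the transition state. C6-C8 should still be close to its ring value there. The forecaster pictured two distinct stages of bond breaking on this path. Past the saddle, the molecule would pass through a biradical-like region where C6-C8 would give way and the new pi systems would form. The forecaster judged that the transition state would be central, because the new pi bonds would be only partly formed there.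

Now we leave that reasoning and go to the calculated path, beginning from the reactant end. Two conventions come in here. What follows is electronic energy at B3LYP-D3(BJ)/def2-SVP in the gas phase wherever nothing else is named, with each barrier counted from the minimum at the reactant end of the path. By bond order is meant the Wiberg bond order in the IAO basis. At each point, keep your eye on the length of each breaking bond and on its bond order.

Our opening look goes to the two ring bonds that must break. 3% into the stretch of the path in which the bonds change, the electronic energy at B3LYP-D3(BJ)/def2-SVP in the gas phase stands at 19.3 kcal/mol above the minimum at the reactant end of the path; C6-C8 is 1.80 Å long (bond order 0.89), C2-C9 is 1.54 Å long (0.91).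

How high must the molecule go, then? The calculation finds for this step a barrier of 52.3 kcal/mol in electronic energy above the minimum at the reactant end of the path at B3LYP-D3(BJ)/def2-SVP in the gas phase. Beside it stands a barrier of 57.0 kcal/mol in electronic energy above the minimum at the reactant end of the path at ωB97M-V/def2-TZVP//B3LYP-D3(BJ)/def2-SVP in the gas phase. As for the height, the blind forecast of 50.0 kcal/mol for the barrier in electronic energy above the minimum at the reactant end of the path at B3LYP-D3(BJ)/def2-SVP in the gas phase lies 2.3 kcal/mol under the calculated value.

Where does the transition state lie? The transition state comes at 55% of the stretch of the path in which the bonds change. The blind forecast that the transition state would be central holds: judged by how far the bond changes have come, the transition state is central.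

How far along must we go for each breaking bond to reach its midpoint? C6-C8 is half changed at 47% of the stretch of the path in which the bonds change, and C2-C9 is half changed at 63% of that stretch. Now the sequence: the blind forecast that C2-C9 would change before C6-C8 along the path does not hold: along the path C2-C9 lags behind C6-C8. The forecast that the path would run in two stages does not hold: along the path the bonds change in one stage.

Next, look at the same two bonds at the top of the climb. 55% into the stretch of the path in which the bonds change, the electronic energy at B3LYP-D3(BJ)/def2-SVP in the gas phase stands at 52.3 kcal/mol above the minimum at the reactant end of the path; C6-C8 is 2.48 Å long (bond order 0.35), C2-C9 is 1.75 Å long (0.59). The point at 55% of that stretch is not the path's end: its energy stands 32.9 kcal/mol above the minimum at the product end of the path. The step has a reaction energy in electronic energy between the minima at the two ends of the path at B3LYP-D3(BJ)/def2-SVP in the gas phase that comes to 19.4 kcal/mol.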